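Which groups sit on the reacting atoms of this reaction, `[CH2:2]=[O+:3][O-:8].CC(=O)O[CH:7]=[CH2:4]>>CC(=O)O[C@@H:7]1[CH2:2][O:3][O:8][CH2:4]1`?

Take the smaller partner, `[CH2:2]=[O+:3][O-:8]`, a carbonyl oxide. C2 carries two hydrogens and no other group. It is double-bonded to O3, the central oxygen, which bears a formal positive charge. O3 is joined to O8, the terminal oxygen, which bears a formal negative charge. This partner has no carbon substituent at all: the three atoms C2, O3 and O8 make up its whole heavy-atom skeleton.

And the other partner? It is `CC(=O)O[CH:7]=[CH2:4]`, vinyl acetate. C7 carries one hydrogen and an acetoxy group, attached through the ester's single-bonded oxygen. C4, at the other end of the double bond, is a methylene end with two hydrogens and no other group. The carbonyl and the methyl group of the acetoxy unit stand further out, and neither of them is touched in this step.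

To which class does the step belong?

As drawn, from left to right, this step is a 1,3-dipolar cycloaddition of a carbonyl oxide to an alkene.

Which bonds form? Two bonds form, and each joins one partner to the other. C2-C7 forms between the methylene carbon of the oxide and the carbon that bears the acetoxy group. O8-C4 forms between the terminal oxygen and the methylene end of the alkene.

Which bonds lose order? C2-O3 drops to a single bond, and C7-C4 drops to a single bond. The oxygen-oxygen bond stays in place, and the formal charges on O3 and O8 are gone from the drawn product.

What comes out? The product is `CC(=O)O[C@@H:7]1[CH2:2][O:3][O:8][CH2:4]1`, which holds a five-membered ring made of C7, C2, O3, O8 and C4. The two oxygens sit side by side in that ring as a peroxide link.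

Where do the groups end up? The acetoxy group is still on C7, which now stands between two methylene carbons, C2 and C4. Each of those methylene carbons is bonded to one ring oxygen, C2 to O3 and C4 to O8.

How far a bond has come means the share that it has made of its change in Wiberg bond order between the path's two ends; energies are electronic, at B3LYP-D3(BJ)/def2-SVP, in the gas phase, counted from the complex of the two partners. This step's barrier is 1.9 kcal/mol and its reaction energy -58.9 kcal/mol. The saddle point has C2-C7 at 2.38 Å (bond order 0.23) and O8-C4 at 2.31 Å (bond order 0.23). There the two forming bonds have come 21% of their way on the mean; in its class, 97 steps computed alike, the median is 21% and eight of ten lie between 17% and 27%: this step lies inside that span. Of these steps the half with a reaction energy of -52.6 kcal/mol or under has its saddle points at a median of 20%, the other half at 25%: in this class the bonds have come less far at the saddle points of the more downhill steps; this step is of the more downhill half. Beside two other classes computed alike, from the most downhill on, each with its median reaction energy and the median of how far the bonds have come at its saddle points: this step's class, 97 steps: -52.6 kcal/mol, 21%; a 1,3-dipolar cycloaddition of a nitrone to an imine, 70 steps: -11.9 kcal/mol, 44%; a sulfoxide syn elimination, 67 steps: +1.4 kcal/mol, 50%. On a next step of this step's class allow for 6 points to either side of the class's median: eight of ten or more of its steps lie within that; less far the more downhill that next step is. At the more reliable ωB97M-V/def2-TZVP the median reaction energy for the sulfoxide syn elimination would be about +10 kcal/mol in place of +1.4 kcal/mol.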